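`C/[N+:8]([CH2-:4])=[CH:2]/C#N.C[C:7]#[C:5]C#N`

Notes to self on the bookkeeping: C2-C5 forms and C4-C7 forms. That makes two new bonds, and as drawn nothing breaks outright. The whole step with labels is `C/[N+:8]([CH2-:4])=[CH:2]/C#N.C[C:7]#[C:5]C#N>>C[N:8]1[CH2:4][C:7](C)=[C:5](C#N)[C@H:2]1C#N`.

The ylide `C/[N+:8]([CH2-:4])=[CH:2]/C#N` carries the methylene end C4 with the formal negative charge. Next to C4 is N8, with the formal positive charge and a methyl group. On the other side of N8 is C2, which bears a cyano group. The alkyne `C[C:7]#[C:5]C#N` has a methyl group on C7 and a cyano group on C5. C4, N8 and C2 come from one molecule, C7 and C5 from the other, so joining the ends closes a five-membered ring. In the product `C[N:8]1[CH2:4][C:7](C)=[C:5](C#N)[C@H:2]1C#N` the triple bond C5-C7 is drawn as a double bond inside that ring. C2-N8 has dropped from a double to a single bond, C4-N8 is still drawn as a plain single bond, and N8 is neutral. C2 ends up as a stereocentre with both cyano-bearing carbons side by side.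

The saddle point and the minima on both sides were optimised at B3LYP-D3(BJ)/def2-SVP in the gas phase. Every other level below is a single point on those structures.

Questions to keep open while reading on. How high is the barrier at the level of the geometries? What do the other levels give for the same saddle point? By how much does each differ from the starting value, and in which direction?

Convention before any number: energies are given in electronic energy at B3LYP-D3(BJ)/def2-SVP in the gas phase, unless something else is named, and a barrier is counted from the separated molecules.

Barriers, going through the level names one after another: with the saddle point and the minima on both sides kept as optimised at B3LYP-D3(BJ)/def2-SVP, the barrier in electronic energy above the separated molecules in the gas phase comes to 0.1 kcal/mol at B3LYP-D3(BJ)/def2-SVP, 7.0 kcal/mol at B3LYP/6-31G(d), 8.5 kcal/mol at B3LYP/def2-SVP, 2.5 kcal/mol at B3LYP-D3(BJ)/def2-TZVP, 2.1 kcal/mol at M06-2X/6-311+G(d,p) and 3.6 kcal/mol at M06-2X/def2-TZVP.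

Reaction energies get their own paragraph. At the geometry's own level I have a reaction energy of -69.7 kcal/mol in electronic energy between the separate, relaxed molecules of the two sides at B3LYP-D3(BJ)/def2-SVP in the gas phase. Next in the list comes a reaction energy of -64.7 kcal/mol in electronic energy between the separate, relaxed molecules of the two sides at B3LYP/6-31G(d)//B3LYP-D3(BJ)/def2-SVP in the gas phase. Then there is a reaction energy of -61.9 kcal/mol in electronic energy between the separate, relaxed molecules of the two sides at B3LYP/def2-SVP//B3LYP-D3(BJ)/def2-SVP in the gas phase. With the dispersion-corrected name again, the entry is a reaction energy of -63.9 kcal/mol in electronic energy between the separate, relaxed molecules of the two sides at B3LYP-D3(BJ)/def2-TZVP//B3LYP-D3(BJ)/def2-SVP in the gas phase. The two remaining levels give a reaction energy of -72.6 kcal/mol in electronic energy between the separate, relaxed molecules of the two sides at M06-2X/6-311+G(d,p)//B3LYP-D3(BJ)/def2-SVP in the gas phase and a reaction energy of -70.2 kcal/mol in electronic energy between the separate, relaxed molecules of the two sides at M06-2X/def2-TZVP//B3LYP-D3(BJ)/def2-SVP in the gas phase.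

Now the shifts of the barrier against the geometry's own level, in the same order. In electronic energy in the gas phase, the change from B3LYP-D3(BJ)/def2-SVP to B3LYP/6-31G(d)//B3LYP-D3(BJ)/def2-SVP raises the barrier, counted from the separated molecules, by 6.9 kcal/mol. In electronic energy in the gas phase, the change from B3LYP-D3(BJ)/def2-SVP to B3LYP/def2-SVP//B3LYP-D3(BJ)/def2-SVP raises the barrier, counted from the separated molecules, by 8.4 kcal/mol. In electronic energy in the gas phase, the change from B3LYP-D3(BJ)/def2-SVP to B3LYP-D3(BJ)/def2-TZVP//B3LYP-D3(BJ)/def2-SVP raises the barrier, counted from the separated molecules, by 2.4 kcal/mol. In electronic energy in the gas phase, the change from B3LYP-D3(BJ)/def2-SVP to M06-2X/6-311+G(d,p)//B3LYP-D3(BJ)/def2-SVP raises the barrier, counted from the separated molecules, by 2.0 kcal/mol. In electronic energy in the gas phase, the change from B3LYP-D3(BJ)/def2-SVP to M06-2X/def2-TZVP//B3LYP-D3(BJ)/def2-SVP raises the barrier, counted from the separated molecules, by 3.6 kcal/mol.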